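The forecaster had the structures, the bonds that change, the level and the medium. It had no number from the calculation. I start where it started, with the drawing: `C[N-:7][N+:1]#[C:8]C(F)(F)F.COC(=O)O[CH:6]=[C:5](C)C>>COC(=O)O[C@H:6]1[N:7](C)[N:1]=[C:8](C(F)(F)F)[C:5]1(C)C`.

As drawn, from left to right, this step is a 1,3-dipolar cycloaddition of a nitrile imine to an alkene. Partner A is `C[N-:7][N+:1]#[C:8]C(F)(F)F`, which bears N1, N7 and C8, and partner B is `COC(=O)O[CH:6]=[C:5](C)C`, which bears C5 and C6.

I take partner A. N7 carries a methyl group and the formal negative charge. N1 carries the formal positive charge and a triple bond to C8. C8 carries the trifluoromethyl group. Now partner B. C6 bears the carbonate oxygen and a hydrogen, and a double bond joins it to C5. C5 carries two methyl groups. Two bonds form, C8-C5 and N7-C6. C5, C6, N7, N1 and C8 make a five-membered ring in the product.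

I follow the forecaster now. The forecaster reasoned that the trifluoromethyl group would make the dipole electron-poor. The forecaster expected the filled orbital of the alkene to feed the empty orbital of the dipole. That empty orbital should be largest at C8. The carbonate oxygen should make C5 the nucleophilic end of the alkene. The forecaster concluded that C8-C5 would be the shorter bond at the transition state. N7-C6 should stay long. The two methyl groups on C5 should keep C8-C5 from getting very short.

The barrier comes next in that reasoning. The forecaster judged that the two partners would be a strongly matched pair. The carbonate should be a weaker donor than a simple alkoxy group. The methyl groups on C5 should add a little to the barrier. With an exothermic ring closure and two long bonds, the transition state should sit early.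

I leave the forecast and go to the calculation. Geometry comes first. The optimised saddle point has a C8-C5 distance of 2.34 Å at the transition state. The forecast of 2.20 Å for C8-C5 was 0.14 Å too short, which counts as a hit. I turn to the other new bond. The same saddle point has an N7-C6 distance of 2.42 Å. The forecast of 2.60 Å for N7-C6 was 0.18 Å too long. For scale, the ring closes with a C8-C5 distance of 1.53 Å at the product end of the path and an N7-C6 distance of 1.44 Å.

Now the energy. Here the level is ωB97M-V/def2-TZVP//B3LYP-D3(BJ)/def2-SVP in the gas phase, energies are told in enthalpy and a barrier is measured from the separated molecules, save where something else is named. I compare three energy methods on the same geometries. The barrier in enthalpy above the separated molecules in the gas phase, always with the saddle point and the minima on both sides as optimised at B3LYP-D3(BJ)/def2-SVP, comes to 4.4 kcal/mol at M06-2X/6-31G(d), 10.0 kcal/mol at ωB97X-D/def2-TZVP and 7.6 kcal/mol at ωB97M-V/def2-TZVP. The blind forecast of 11.0 kcal/mol for the barrier in enthalpy above the separated molecules at ωB97M-V/def2-TZVP//B3LYP-D3(BJ)/def2-SVP in the gas phase was 3.4 kcal/mol too high. The whole step carries a -73.8 kcal/mol reaction energy at ωB97M-V/def2-TZVP//B3LYP-D3(BJ)/def2-SVP in the gas phase, in enthalpy, between the separate, relaxed molecules of the two sides.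

What does each partner pay to reach the saddle point? The electronic distortion energy of partner A at B3LYP-D3(BJ)/def2-SVP in the gas phase, 12.6 kcal/mol, is larger than that of partner B, 6.1 kcal/mol. Set against that stands an electronic interaction energy of -17.9 kcal/mol between the two distorted partners at the transition state at B3LYP-D3(BJ)/def2-SVP in the gas phase.

My last question is the look of the transition state. Bond orders are Wiberg bond orders in the IAO basis and charges are IAO charges, at B3LYP-D3(BJ)/def2-SVP. How far have the new bonds come? The saddle point has a bond order of 0.24 for C8-C5 at the transition state and a bond order of 0.19 for N7-C6. The bonds of the old skeleton stand beside them, with a bond order of 1.98 for C8-N1, a bond order of 1.58 for C5-C6 and a bond order of 1.52 for N7-N1. On average the two forming bonds stand at 22% of their change in bond order. The blind forecast that the transition state would be early holds: this is an early transition state.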